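Which bonds change in `Clc1ccc(C[C:9]#[CH:8])cc1.C[S:1][OH:6]>>C[S@:1](/[CH:8]=[CH:9]/Cc1ccc(Cl)cc1)=[O:6]`, and what barrier does this step have?

Two bonds have to form, C9-H6 and C8-S1, and one has to break, O6-H6. The step drawn here, read from left to right, is a syn addition of a sulfenic acid to an alkyne over five centres, giving the vinyl sulfoxide. Start with the alkyne. C8 is its terminal carbon and bears a hydrogen of its own. C9 is its inner carbon and bears a methylene group, and that methylene links to a benzene ring with a chlorine para to it. In the sulfenic acid, S1 holds a methyl group and O6, and O6 holds H6. H6 passes from O6 to C9. The triple bond C9-C8 of the alkyne is drawn as a double bond in the product, where C8 carries S1 and one hydrogen, and C9 carries the former H6 and the methylene group. Across that double bond, S1 and the methylene group stand trans, which places S1 and H6 cis. O6 is drawn doubly bonded to S1, and S1 is drawn with a defined configuration.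

As its zero a barrier has the separated molecules; every structure stays as optimised in the gas phase; a solvent model changes the energy alone; all barriers rest on electronic energies from B3LYP-D3(BJ)/def2-SVP. For this step the calculation gives a barrier of 9.4 kcal/mol in the gas phase and of 11.2 kcal/mol in a conductor-like polarizable continuum model of toluene: the change of medium shifts the barrier by +1.8 kcal/mol. Across the 338 steps counted in this class, eight of ten shifts lie from +1.4 kcal/mol to +2.1 kcal/mol, around a median of +1.8 kcal/mol; this step, itself counted, lies within that span. For a further step that belongs to this class, add 1.8 kcal/mol to the value in the gas phase, and the result estimates that step's barrier in the conductor-like model of toluene, in most cases within 0.4 kcal/mol, the span's greatest distance from the median; the margin is as wide as the shift scatters in the class and says nothing of a model's accuracy. Put to this step, the rule gives 9.4 kcal/mol plus 1.8 kcal/mol, or 11.2 kcal/mol: to the tenth the barrier computed in the conductor-like model of toluene; the barrier in the gas phase, left as it is, lies 1.8 kcal/mol from the value computed in the conductor-like model of toluene.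

How often such an estimate holds was counted on some computed cases of the class; for further cases it may hold less often.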